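In `C1CC1[N+:5](=[CH2:7])[O-:9].C/[N:6]=[CH:2]/CC(F)F>>C[N:6]1[CH2:7][N:5](C2CC2)[O:9][C@H:2]1CC(F)F`, two bonds have to be made, C7-N6 and O9-C2. As drawn, no bond breaks: C7-N5 drops to a single bond, and N6-C2 drops to a single bond. C7 is the methylene end of `[CH2:7]=[N+:5]([O-:9])C1CC1`, joined to N5, which also carries O9 and the cyclopropyl group. In `C/[N:6]=[CH:2]/CC(F)F`, C2 is the imine carbon, and N6 carries the methyl group. The product holds a five-membered ring of N6, C7, N5, O9 and C2, and the formal charges on N5 and O9 are gone.

As drawn, from left to right, this step is a 1,3-dipolar cycloaddition of a nitrone to an imine.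

On which structures do the energies rest? The saddle point and the minima on both sides were optimised at B3LYP-D3(BJ)/def2-SVP, and every other level named below is a single point on those geometries. At the saddle point the reacting atoms form a ring of five atoms, in the exo arrangement.

How high is this saddle point, and where does the product side lie? The setting, unless another is named: electronic energy, B3LYP-D3(BJ)/def2-SVP, the gas phase, with a barrier measured from the separated molecules. The step costs a barrier of 12.2 kcal/mol in electronic energy above the separated molecules at B3LYP-D3(BJ)/def2-SVP in the gas phase. From end to end it has a -24.7 kcal/mol reaction energy in electronic energy between the separate, relaxed molecules of the two sides at B3LYP-D3(BJ)/def2-SVP in the gas phase.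

What does a change of basis set give, with B3LYP-D3(BJ)/6-31G(d) as the next level? On those geometries the calculation returns a barrier of 12.0 kcal/mol in electronic energy above the separated molecules at B3LYP-D3(BJ)/6-31G(d)//B3LYP-D3(BJ)/def2-SVP in the gas phase. For the step as a whole it gives a -24.8 kcal/mol reaction energy in electronic energy between the separate, relaxed molecules of the two sides at B3LYP-D3(BJ)/6-31G(d)//B3LYP-D3(BJ)/def2-SVP in the gas phase. With B3LYP-D3(BJ)/def2-SVP as the reference, B3LYP-D3(BJ)/6-31G(d)//B3LYP-D3(BJ)/def2-SVP moves the barrier, counted from the separated molecules, by no more than 0.2 kcal/mol, in electronic energy in the gas phase: the two values count as about the same.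

Which numbers belong to B3LYP/6-31G(d)? This saddle point then stands at a barrier of 21.1 kcal/mol in electronic energy above the separated molecules at B3LYP/6-31G(d)//B3LYP-D3(BJ)/def2-SVP in the gas phase. The two ends are set apart by a -17.8 kcal/mol reaction energy in electronic energy between the separate, relaxed molecules of the two sides at B3LYP/6-31G(d)//B3LYP-D3(BJ)/def2-SVP in the gas phase. With B3LYP-D3(BJ)/def2-SVP as the reference, B3LYP/6-31G(d)//B3LYP-D3(BJ)/def2-SVP gives a barrier, counted from the separated molecules, that is 8.9 kcal/mol higher, in electronic energy in the gas phase.

One level remains, with another functional and another basis set: what does ωB97M-V/def2-TZVP give? On the same geometries the calculation yields a barrier of 15.7 kcal/mol in electronic energy above the separated molecules at ωB97M-V/def2-TZVP//B3LYP-D3(BJ)/def2-SVP in the gas phase. Across the whole step it yields a -27.9 kcal/mol reaction energy in electronic energy between the separate, relaxed molecules of the two sides at ωB97M-V/def2-TZVP//B3LYP-D3(BJ)/def2-SVP in the gas phase. With B3LYP-D3(BJ)/def2-SVP as the reference, ωB97M-V/def2-TZVP//B3LYP-D3(BJ)/def2-SVP gives a barrier, counted from the separated molecules, that is 3.5 kcal/mol higher, in electronic energy in the gas phase.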